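`CC[C:8]#[N+:1][CH2-:9].COC(=O)O[CH:4]=[CH2:5]>>CC[C:8]1=[N:1][CH2:9][CH2:5][C@@H:4]1OC(=O)OC`

`[CH:8]#[N+:1][CH2-:9].COC(=O)O[CH:4]=[CH2:5]>>COC(=O)O[C@@H:4]1[CH:8]=[N:1][CH2:9][CH2:5]1`

The two reactions drawn here belong to one class: read from left to right, each is a 1,3-dipolar cycloaddition of a nitrile ylide to an alkene.

The single change between the two structures is the group on C8: an ethyl group in the ethyl member, a hydrogen atom in the hydrogen member. Everything else is drawn alike. In the nitrile ylide, C8 is triply bonded to N1, which carries the positive formal charge, and N1 is bonded to the methylene carbon C9, which carries the negative formal charge. The partner in both members is methyl vinyl carbonate, whose double bond joins C4, the carbon bearing the carbonate oxygen, to the terminal methylene carbon C5. Two bonds form, C8-C4 and C9-C5, and none is drawn as breaking. C4-C5 drops to a single bond, and the triple bond of the nitrile ylide becomes a double bond. The varied group sits directly on C8, an atom that gains a new bond. Each product is a five-membered ring holding one nitrogen atom and one carbon-nitrogen double bond. Its ring atoms run C8, N1, C9, C5, C4 in sequence, with the methyl carbonate group on C4 and the varied group on the doubly bonded C8, while C9 and C5 are ring methylene carbons.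

For either member a barrier is the height above the separated molecules; two barriers that lie 1.0 kcal/mol or less apart count as too close to call; the geometries come from B3LYP-D3(BJ)/def2-SVP for both levels; the barriers are given in electronic energy, in the gas phase.

At M06-2X/def2-TZVP, the ethyl member has a barrier of 4.8 kcal/mol and the hydrogen member one of 7.1 kcal/mol: the two lie 2.3 kcal/mol apart, and the ethyl member has the lower barrier.

At ωB97M-V/def2-TZVP the barrier is 4.6 kcal/mol for the ethyl member and 7.1 kcal/mol for the hydrogen member; the gap is 2.5 kcal/mol, and the lower barrier is the ethyl member's.

The barriers move by -0.2 kcal/mol for the ethyl member and by 0.0 kcal/mol for the hydrogen member between M06-2X/def2-TZVP and ωB97M-V/def2-TZVP; taken as the hydrogen member's barrier less the ethyl member's, the gap is +2.3 kcal/mol at M06-2X/def2-TZVP and +2.5 kcal/mol at ωB97M-V/def2-TZVP, a move of 0.2 kcal/mol.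

For the 177 pairs counted in this class, which 187 reactions make up, the same change of level moves a barrier by 0.2 kcal/mol in the median and a pair's gap by 0.2 kcal/mol, sizes without sign; eight of ten gaps move by 0.4 kcal/mol or less; taken over the 133 pairs whose gap is called at M06-2X/def2-TZVP: the same order at ωB97M-V/def2-TZVP in 129, the other order in none, too close to call in 4; the class's count takes in this pair too.

Where a further pair of the class comes in, the gap at M06-2X/def2-TZVP carries over to ωB97M-V/def2-TZVP as it is, within 0.4 kcal/mol in eight cases of ten; a single barrier moves no further here than a gap: 0.2 kcal/mol in the median against 0.2 kcal/mol; these numbers leave aside how near either level comes to the truth.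

Worked on this pair: a move of 0.2 kcal/mol, within the allowance of 0.4 kcal/mol; the order of the two holds, with the ethyl member the lower at M06-2X/def2-TZVP as at ωB97M-V/def2-TZVP.

How often such an estimate holds was counted on some computed cases of the class; for further cases it may hold less often.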